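In the alkyne `C[C:9]#[C:4]c1cccc(F)c1` a methyl group sits on C9 and a 3-fluorophenyl ring sits on C4. The other partner, `CC[C:7]#[N+:3][CH2-:1]`, carries an ethyl group on C7 and two hydrogens on C1. The reaction as drawn is `CC[C:7]#[N+:3][CH2-:1].C[C:9]#[C:4]c1cccc(F)c1>>CC[C:7]1=[N:3][CH2:1][C:4](c2cccc(F)c2)=[C:9]1C`. C7-C9 forms and C1-C4 forms, so a five-membered ring closes. The second alkyne is `C[C:9]#[C:4]c1c(F)c(F)c(F)c(F)c1F`. Its pentafluorophenyl ring replaces the 3-fluorophenyl ring on C4, and nothing else in the pair differs. The varied group thus stands directly on an atom that gains a bond.

The forecaster reasoned that the alkyne would control the barrier, and that a more electron-poor alkyne would have the lower one. It reasoned that five fluorines should pull density out of the triple bond far more effectively than the one fluorine of the 3-fluorophenyl ring. The forecaster expected the empty orbital of the alkyne to lie lower and, mistakenly, to concentrate on C4, the atom that C1 attacks; an electron-poor ring on C4 makes that orbital larger on the far carbon, C9. The forecaster expected the pentafluorophenyl member to have the lower barrier, and it also guessed the size of the gap.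

Barriers are counted from the complex of the two partners; unless something else is named they are given in electronic energy, in the gas phase, at ωB97M-V/def2-TZVP//B3LYP-D3(BJ)/def2-SVP. On the order of the two barriers, the blind forecast that the pentafluorophenyl member would have the lower barrier holds: the barrier in electronic energy above the complex of the two partners at ωB97M-V/def2-TZVP//B3LYP-D3(BJ)/def2-SVP in the gas phase for the 3-fluorophenyl member, 14.5 kcal/mol, is higher than that for the pentafluorophenyl member, 11.1 kcal/mol. The blind forecast of 3.0 kcal/mol for the gap by which the pentafluorophenyl member would lie below the other, both barriers taken in electronic energy above the complex of the two partners at ωB97M-V/def2-TZVP//B3LYP-D3(BJ)/def2-SVP in the gas phase, came out 0.4 kcal/mol too small, which counts as a hit. For the change of ring on C4, the barrier in electronic energy above the complex of the two partners at ωB97M-V/def2-TZVP//B3LYP-D3(BJ)/def2-SVP in the gas phase of the 3-fluorophenyl member lies 3.4 kcal/mol above that of the pentafluorophenyl member.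

The transition states come next, and the bond orders are of Wiberg's kind, in the IAO basis, at B3LYP-D3(BJ)/def2-SVP. The transition state is early in both members. The bond to ask about is C1-C4, which ends on the atom bearing the varied ring, and then C7-C9. Across both forming bonds, the two members are about the same in the mean share of their change in bond order that the two forming bonds have made, the share of its change in bond order that C7-C9 has made, the share of its change in bond order that C1-C4 has made and the synchronicity, all at the transition state.

The step ends at the cyclic imine `CCC1=NCC(c2cccc(F)c2)=C1C` for the 3-fluorophenyl member and at `CCC1=NCC(c2c(F)c(F)c(F)c(F)c2F)=C1C` for the pentafluorophenyl member. The reaction energy in electronic energy between the minima at the two ends of the path at ωB97M-V/def2-TZVP//B3LYP-D3(BJ)/def2-SVP in the gas phase for the pentafluorophenyl member, -92.4 kcal/mol, is lower than that for the 3-fluorophenyl member, -89.4 kcal/mol. For comparison, the 3-fluorophenyl member has a barrier for the 3-fluorophenyl member of 13.0 kcal/mol in electronic energy above the complex of the two partners at B3LYP-D3(BJ)/def2-SVP in the gas phase. The pentafluorophenyl member has a barrier for the pentafluorophenyl member of 9.2 kcal/mol in electronic energy above the complex of the two partners at B3LYP-D3(BJ)/def2-SVP in the gas phase.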